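How far along its path from the adduct to the product does the saddle point of this step lie, and how does that stand among the steps of its class?

We begin at the reactant end of the path, before any bond has started to change. The molecule there is `CCC[C@@H](C)[CH:1]=[O+:5][BH3-:6]`, and the path ends at `CCC[C@@H](C)[CH2:1][O:5][BH2:6]`. The step drawn here, read from left to right, is a hydride shift from boron to carbon in the Lewis adduct of a borane and a carbonyl compound.

In the reactant, C1 is the carbonyl carbon. It is joined to O5 by a double bond, and it carries one hydrogen and one alkyl group. That hydrogen stays on C1 throughout the step and is distinct from H6. O5 has three bonds as drawn, two to C1 and one to B6, and it bears a formal positive charge. B6 has four bonds as drawn, one to O5 and three to hydrogens, and it bears a formal negative charge. H6 is one of those three hydrogens. The two formal charges cancel, and the adduct is neutral overall.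

The alkyl group on C1 is branched at the atom next to C1. That neighbouring carbon is a stereocentre, and it bears a hydrogen, a methyl group and a straight propyl chain. No further group sits on O5, and B6 carries hydrogens alone. None of the bonds that form or break touches the stereocentre.

The drawn change comes down to one bond formed and one broken. H6-C1 forms, and B6-H6 breaks. The hydrogen moves between two atoms that are both joined to O5. C1-O5 drops to a single bond. B6-O5 is drawn as a single bond at both ends of the path. In the product, C1 has four neighbours: two hydrogens, the alkyl group and O5. B6 keeps its other two hydrogens and O5, three neighbours in all. O5 has two bonds, one to C1 and one to B6, and neither O5 nor B6 bears a formal charge. The structures leave open where H6 stands between B6 and C1 at the saddle point.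

A bond's progress is the share made of its change in Wiberg bond order from end to end of the path; the energies, electronic, in the gas phase, at B3LYP-D3(BJ)/def2-SVP, count from the minimum at the reactant end of the path. The step has a barrier of 15.0 kcal/mol and a reaction energy of -37.0 kcal/mol. The saddle point has H6-C1 at 2.11 Å (bond order 0.06) and B6-H6 at 1.24 Å (bond order 0.88). At the saddle point the two forming and breaking bonds have come 6% of their way on the mean; its class, 238 steps computed alike, has a median of 9%, with eight of ten from 5% to 13%: this step lies at the lower edge of that span, within a point of its end. Of these steps the half with a reaction energy of -37.7 kcal/mol or under has its saddle points at a median of 11%, the other half at 8%: 3 points apart, the more downhill half the further along, but step by step the tie is weak (a correlation of -0.25 between reaction energy and progress; short of -0.50): in this class the two halves do not part clearly; this step is of the less downhill half. From class to class: of the 167 classes computed alike, the third whose median reaction energies are the most downhill (-107.9 kcal/mol to -35.0 kcal/mol) has its classes' saddle points at a median of 26%, the middle third 39%, the third at the uphill end (-7.8 kcal/mol to +38.4 kcal/mol) 51%; this step's class, at -37.7 kcal/mol, is of the first third; for related steps textbooks know this direction, the more downhill the earlier the saddle point, as the Hammond postulate; inside this step's own class, as said, the halves do not show it. Within 4 points of the median of this step's class: there lie eight of ten or more of its steps, and so much a next step of the class has to allow for.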